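`C[C:1](C)=[S+:8][O-:5].O=[N+]([O-])c1cccc([C:2]#[CH:6])c1`

Start with the ring of five reacting atoms at the saddle point: C1, C2, C6, O5 and S8. You have them in the reaction as drawn: `C[C:1](C)=[S+:8][O-:5].O=[N+]([O-])c1cccc([C:2]#[CH:6])c1>>C[C:1]1(C)[S:8][O:5][CH:6]=[C:2]1c1cccc([N+](=O)[O-])c1`.

What do you see on the left? Two molecules. In `C[C:1](C)=[S+:8][O-:5]` a carbon, C1, carries two methyl groups and is double-bonded to a sulfur, S8. That sulfur bears a formal plus charge and is bonded to an oxygen, O5, which bears a formal minus charge. So you have a chain of three atoms, C1, S8 and O5, with a carbon at one end and an oxygen at the other. In `[CH:6]#[C:2]c1cccc([N+](=O)[O-])c1` you find a carbon-carbon triple bond at the end of the molecule: C6 carries the hydrogen, C2 carries the aryl ring, and a nitro group stands meta to the triple bond on that ring. Three atoms from one partner and two from the other: count them, and you are back at the ring you began with.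

Which end meets which? Read it off the right-hand side, `C[C:1]1(C)[S:8][O:5][CH:6]=[C:2]1c1cccc([N+](=O)[O-])c1`: C1 is bonded to C2, and O5 is bonded to C6. Two bonds form in the same step, C1-C2 and O5-C6. C2-C6 drops to a double bond, and C1-S8 drops to a single bond. The formal charges on S8 and O5 are gone from the drawing, and S8-O5 is drawn single on both sides of the arrow. Now walk round the product: C1 to C2, C2 to C6, C6 to O5, O5 to S8, and S8 back to C1. C1 has its two methyl groups, S8 and C2 as neighbours, C2 keeps the aryl ring, and C6 keeps its hydrogen.

What does it cost to reach the saddle point?

No structure was relaxed in a solvent: each number there rests on single points at the gas-phase geometries and is set against the gas phase; energies are electronic, at B3LYP-D3(BJ)/def2-SVP, the barrier counted from the complex of the two partners; 0.5 kcal/mol or less counts as about the same. The calculation finds a barrier of 20.2 kcal/mol in the gas phase. For acetonitrile, the conductor-like model raises the barrier by 2.2 kcal/mol; SMD raises it by 1.7 kcal/mol. For toluene, the conductor-like model raises the barrier by 1.2 kcal/mol; SMD raises it by 0.6 kcal/mol. Of the two solvents in the conductor-like model, acetonitrile gives the higher barrier, by 1.0 kcal/mol. The charges are IAO charges. The labelled atoms are C1, the carbon with the two methyl groups, C2 and C6, the two carbons of the triple bond, S8, the sulfur, and O5, the oxygen; at them C1-C2 and O5-C6 form, C2-C6 drops to a double bond, C1-S8 drops to a single bond, and S8-O5 is drawn single throughout. Signs aside, the labelled atoms bear 0.48 e less charge at the transition state than at the reactant end of the path. Of every 100 steps computed alike whose labelled atoms bear over 0.10 e less charge, signs aside, at the transition state, acetonitrile in the conductor-like model lowers the barrier in 31, leaves it about the same in 35 and raises it in 34: this step is one of the 34 with the higher barrier; in SMD acetonitrile raises this step's barrier. A basis as small as def2-SVP describes oxidised sulfur poorly. With the geometries unchanged, a better level, ωB97M-V/def2-TZVP, gives this step a gas-phase barrier of 29.2 kcal/mol.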